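What does this step do to its atoms, and what should I allow for on the barrier of a next step of the same kind?

Start from the structures as drawn, and from the groups on the ring: `Fc1c(F)c(F)c(-[c:3]2[n:5][n:4][n:9](-c3ccccc3)[n:6]2)c(F)c1F>>Fc1c(F)c(F)c([C:3]#[N+:6][N-:9]c2ccccc2)c(F)c1F.[N:5]#[N:4]`. The step drawn here, read from left to right, is a loss of dinitrogen from a 2,5-disubstituted tetrazole to a nitrile imine.

The reactant holds a five-membered ring of one carbon and four nitrogens. Its carbon, C3, carries a pentafluorophenyl group, a benzene ring with a fluorine on each of its other five carbons. N9 carries a plain phenyl group. Those are the only two substituents on the ring: N4, N5 and N6 bear none. Walk round the ring from C3 and you meet N5, N4, N9 and N6, and N6 is joined back to C3. N6 thus stands between the two substituted atoms on one side, and the pair N4 and N5 stands between them on the other.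

Now the bonds. Two bonds break, C3-N5 and N9-N4, and these are the two bonds that tie the pair N4 and N5 to the rest of the ring. No bond forms between atoms that were apart. The other two changes lie on bonds that are already there: C3-N6 rises to a triple bond, and N4-N5 rises to a triple bond, which gives the dinitrogen molecule on the right. The ring is gone. In the open chain that remains, C3 bears the pentafluorophenyl group and a triple bond to N6; N6 has a formal positive charge; N9, with its phenyl group, has a formal negative charge.

Both barriers are electronic energies in the gas phase, counted from the reactant at its lowest located minimum, on geometries from B3LYP-D3(BJ)/def2-SVP. 45.5 kcal/mol at M06-2X/def2-TZVP, 46.9 kcal/mol at ωB97M-V/def2-TZVP: this step's barrier moves by +1.4 kcal/mol between the two. That move has a median of +1.2 kcal/mol in its class (125 steps computed alike) and runs from +0.7 kcal/mol to +1.9 kcal/mol in eight of ten: this step lies inside that span. Add the class's median to a barrier at M06-2X/def2-TZVP: in eight of ten or more of these steps the sum lay within 0.7 kcal/mol of the barrier at ωB97M-V/def2-TZVP; on a next step of the class allow for as much. For this step the sum is 46.7 kcal/mol and the barrier at ωB97M-V/def2-TZVP 46.9 kcal/mol: 0.2 kcal/mol apart, within the allowance.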